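`[CH:2]#[N+:9][O-:5].C=CCN1C(=O)[CH:6]=[CH:8]C1=O`

I start with the ring. Five atoms take part: C2, N9 and O5 from one molecule, C6 and C8 from the other. I write the two molecules down: `[CH:2]#[N+:9][O-:5]` and `C=CCN1C(=O)[CH:6]=[CH:8]C1=O`. The three-atom piece carries a formal plus on N9 and a formal minus on O5. C2 sits at one end with its hydrogen, O5 at the other. The second molecule is an imide ring with an allyl group on its nitrogen. C6 and C8 are the two ring carbons joined by a double bond, each next to a carbonyl group.

Now the product, `C=CCN1C(=O)[C@@H:6]2[CH:2]=[N:9][O:5][C@@H:8]2C1=O`. I read off what must happen. C2-C6 forms. O5-C8 forms. C2-N9, drawn triple at the start, is drawn double at the end. C6-C8 drops to a single bond. Two bonds form, and the new ring shares the edge C6-C8 with the imide ring. The allyl group is untouched; I leave it alone.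

What do I want to know? Where on the path does the transition state lie? How high is it? How do the two new bonds stand at each place I stop?

I need conventions. For energies: unless something else is named, an energy here is an electronic energy at B3LYP-D3(BJ)/def2-SVP in the gas phase, and a barrier is counted from the complex of the two partners. For bonds: by bond order is meant the Wiberg bond order in the IAO basis, by charge the IAO charge.

I go to the reactant end and look at the two gaps between the molecules. There, 3% into the stretch of the path in which the bonds change, the electronic energy at B3LYP-D3(BJ)/def2-SVP in the gas phase stands at 7.2 kcal/mol above the complex of the two partners; C2-C6 is 2.58 Å long (bond order 0.06), O5-C8 is 2.59 Å long (0.06).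

Next I want the top of the path. As for its place, the transition state comes at 33% of the stretch of the path in which the bonds change. I stop there and look at the same two contacts: 33% into the stretch of the path in which the bonds change, the electronic energy at B3LYP-D3(BJ)/def2-SVP in the gas phase stands at 13.6 kcal/mol above the complex of the two partners; C2-C6 is 2.16 Å long (bond order 0.32), O5-C8 is 2.35 Å long (0.21). On the character of this saddle point, judged by how far the bond changes have come, the transition state is early.

Now I walk on, past the top, and keep my eye on the two gaps again. Further on, 51% into the stretch of the path in which the bonds change, the electronic energy at B3LYP-D3(BJ)/def2-SVP in the gas phase stands at 7.9 kcal/mol above the complex of the two partners; C2-C6 is 1.90 Å long (bond order 0.62), O5-C8 is 2.20 Å long (0.40).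

Do the two new bonds change side by side? I take each bond alone. C2-C6 reaches half of its change at 43% of the stretch of the path in which the bonds change. O5-C8 reaches half of its change at 57% of that stretch. Is there a rest stop anywhere between the ends? In the calculation, the path runs in one stage.

That leaves the height. The geometry's own level has a barrier in electronic energy above the complex of the two partners at B3LYP-D3(BJ)/def2-SVP in the gas phase that comes to 13.6 kcal/mol. Single-point energies on the same geometries yield a barrier in electronic energy above the complex of the two partners at ωB97M-V/def2-TZVP//B3LYP-D3(BJ)/def2-SVP in the gas phase that comes to 16.3 kcal/mol.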